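The question is which bonds the step `C[C:1]#[N+:6][CH-:8]/[C:10](C)=[C:9](/c1ccccc1F)[CH3:2]>>C/[CH:1]=[N:6]/[CH:8]=[C:10](/C)[C:9](c1ccccc1F)=[CH2:2]` changes and what its barrier comes to in two kinds of calculation.

H2-C1 has to form and H2-C2 has to break. As drawn, from left to right, this step is a [1,6] shift of hydrogen from a methyl group, cis to the dipole on the far carbon of the vinyl group, to the nitrile carbon of a C-vinyl nitrile ylide, giving a 2-azatriene.

The reactant `C[C:1]#[N+:6][CH-:8]/[C:10](C)=[C:9](\[CH3:2])c1ccccc1F` is neutral overall and carries separated formal charges: N6 bears the plus charge and C8 the minus charge. C1 bears a methyl group and is triply bonded to N6, which is singly bonded to C8. C8 bears one hydrogen and is singly bonded to C10. C10 carries a methyl group and a double bond to C9. C9 bears the ortho-fluorophenyl group and the methyl carbon C2, and H2 is one of the three hydrogens on C2. H2 passes from one end of the chain C2, C9, C10, C8, N6, C1 to the other.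

In the product `[CH2:2]=[C:9](/[C:10](C)=[CH:8]\[N:6]=[CH:1]\C)c1ccccc1F`, C1 holds the former H2 beside its methyl group and is doubly bonded to N6, and the formal charges are gone. C2-C9 rises to a double bond, which leaves C2 a methylene end. C10-C8 rises to a double bond, and C9-C10 drops to a single bond.

Electronic energies in the gas phase, barriers from the reactant at its lowest located minimum; both levels on geometries from B3LYP-D3(BJ)/def2-SVP. This step's barrier reads 13.1 kcal/mol at B3LYP/def2-SVP and 11.3 kcal/mol at B3LYP-D3(BJ)/def2-SVP, a move by -1.8 kcal/mol. That move has a median of -1.9 kcal/mol in its class (166 steps computed alike) and runs from -3.2 kcal/mol to -0.7 kcal/mol in eight of ten: this step lies inside that span. What carries over to a next step computed alike is the barrier at B3LYP/def2-SVP plus the class's median, with an allowance of 1.3 kcal/mol, as an estimate of the barrier at B3LYP-D3(BJ)/def2-SVP: it held in eight of ten or more of these steps. With nothing added this step's barriers at B3LYP/def2-SVP and at B3LYP-D3(BJ)/def2-SVP lie 1.8 kcal/mol apart; the median puts the sum at 11.2 kcal/mol, a distance of 0.1 kcal/mol: within the allowance. This step is itself among the 166 steps counted.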